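What could the forecaster see, and what stayed hidden from it? It saw the reaction as drawn, `Cn1cc[n:8]c1.C1CC[CH:2]([Cl:9])C1>>Cn1cc[n+:8]([CH:2]2CCCC2)c1.[Cl-:9]`, with the bonds that change marked, and it knew the level and the medium. Every number of the calculation stayed out of its sight. As drawn, from left to right, this step is a Menshutkin-type alkylation of an azine or azole at nitrogen by an alkyl halide. Partner A is `Cn1cc[n:8]c1`, which bears N8, and partner B is `[Cl:9][CH:2]1CCCC1`, which bears C2 and Cl9.

Some things can be read straight off these drawings. Partner A is a five-membered ring with two nitrogens, one of them carrying a methyl group. The other nitrogen is N8, which carries no substituent. Partner B is a five-membered ring of carbons with a single chlorine. That chlorine is Cl9, on C2. N8-C2 forms and C2-Cl9 breaks. The drawn product carries a formal positive charge at N8, and Cl9 stands apart as chloride.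

What would decide the height of the climb? The forecaster reasoned that the neutral ring nitrogen should be a moderate nucleophile and chloride a moderate leaving group. It argued that the two ring methylenes beside C2 would hinder the arrangement at that carbon. The forecaster thought that the polar continuum would stabilise the charge created from neutral partners, with an electrostatic cost remaining. From these items the forecaster inferred one figure for the barrier.

How long should the two changing bonds be at the saddle point? The forecaster expected C2-Cl9 to be stretched clearly beyond its starting length. It expected N8-C2 to be still long, clearly longer than the final bond. And what would the whole structure look like? The forecaster judged that bond stretching and bond formation should stand in balance. It concluded that the transition state would be central.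

Each of these items now needs its number, and each number needs its terms. Here the level is ωB97M-V/def2-TZVP//B3LYP-D3(BJ)/ma-def2-SVP (with p functions on hydrogen) in a conductor-like polarizable continuum model of acetonitrile, energies are told in free energy (low modes after Grimme, 1 M) and a barrier is measured from the complex of the two partners, save where something else is named; the geometries were optimised in that medium too.

Is the structure in question a saddle point at all, and what is its shape at the reacting carbon? The optimised structure has a single imaginary frequency of 319i cm-1 and an angle N8-C2-Cl9 of 156° at the transition state. How does the motion along that mode divide between the two bonds? N8-C2 makes up 46% of the stretching of the two forming and breaking bonds in the imaginary mode, and C2-Cl9 makes up 54% of the stretching of the two forming and breaking bonds in the imaginary mode.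

What does it cost to bring the partners into this shape? The electronic distortion energy of partner A at B3LYP-D3(BJ)/ma-def2-SVP (with p functions on hydrogen) in a conductor-like polarizable continuum model of acetonitrile, 0.1 kcal/mol, is smaller than that of partner B, 19.7 kcal/mol. And what does their contact pay back? The two partners in that shape have an electronic interaction energy of -7.0 kcal/mol between the two distorted partners at the transition state at B3LYP-D3(BJ)/ma-def2-SVP (with p functions on hydrogen) in a conductor-like polarizable continuum model of acetonitrile.

Then the height itself, counted from the complex: how much does it depend on the method used for the energy? With the saddle point and the minima on both sides kept as optimised at B3LYP-D3(BJ)/ma-def2-SVP (with p functions on hydrogen), the barrier in free energy (low modes after Grimme, 1 M) above the complex of the two partners in a conductor-like polarizable continuum model of acetonitrile comes to 17.0 kcal/mol at B3LYP-D3(BJ)/ma-def2-SVP (with p functions on hydrogen), 19.4 kcal/mol at B3LYP-D3(BJ)/def2-TZVP, 24.5 kcal/mol at M06-2X/def2-TZVP, 23.1 kcal/mol at PBE0-D3(BJ)/def2-TZVP and 23.6 kcal/mol at ωB97M-V/def2-TZVP. The blind forecast of 26.0 kcal/mol for the barrier in free energy (low modes after Grimme, 1 M) above the complex of the two partners at ωB97M-V/def2-TZVP//B3LYP-D3(BJ)/ma-def2-SVP (with p functions on hydrogen) in a conductor-like polarizable continuum model of acetonitrile proved 2.4 kcal/mol too high. For the whole step the calculation has a reaction energy that comes to -15.6 kcal/mol between the minima at the two ends of the path, in free energy (low modes after Grimme, 1 M) at ωB97M-V/def2-TZVP//B3LYP-D3(BJ)/ma-def2-SVP (with p functions on hydrogen) in a conductor-like polarizable continuum model of acetonitrile.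

What, next, of the lengths? For the bond that breaks, the path offers C2-Cl9 at 1.86 Å at the reactant end of the path and C2-Cl9 at 2.51 Å at the transition state. The forecast of 2.40 Å for C2-Cl9 proved 0.11 Å too short, which counts as a hit. The bond that forms has to be read from the other end of the path, which gives N8-C2 at 1.48 Å at the product end of the path and N8-C2 at 2.41 Å at the transition state. The forecast of 2.10 Å for N8-C2 proved 0.31 Å too short.

Lengths alone leave open how far each bond has really come, so two further measures are needed. The bond orders are of Wiberg's kind, in the IAO basis and the charges are IAO charges, at B3LYP-D3(BJ)/ma-def2-SVP (with p functions on hydrogen). How much charge has moved between the partners? Partner A has given up 0.16 e of charge at the transition state and partner B has taken up 0.16 e of charge at the transition state. And what remains of each bond? The saddle point carries N8-C2 with a bond order of 0.20 at the transition state and C2-Cl9 with a bond order of 0.37. N8-C2 has covered 21% of the way to its product bond order, and C2-Cl9 has covered 59% of the way to its product bond order. By this measure bond breaking runs ahead of bond formation, whereas the forecaster had expected the two to stand in balance. On average the two forming and breaking bonds stand at 40% of their change in bond order. As for the look of the whole structure, the blind forecast that the transition state would be central holds: this is a central transition state.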